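`CO[C:1](=O)[C@@:9]1(C)[CH:5]=[CH:6][C:8](c2ccc(Br)cc2)=[CH:7]1>>CO[C:1](=O)[C@@H:5]1[C:9](C)=[CH:7][C:8](c2ccc(Br)cc2)=[CH:6]1`

`CO[C:1](=O)[C@@:9]1(C)[CH:5]=[CH:6][C:8](c2cc(F)cc(F)c2)=[CH:7]1>>CO[C:1](=O)[C@@H:5]1[C:9](C)=[CH:7][C:8](c2cc(F)cc(F)c2)=[CH:6]1`

Each of the two reactions drawn here, read from left to right, is a [1,5]-sigmatropic shift of an acyl group around a cyclopentadiene ring.

Both reactions start from the same core: a five-membered carbon ring made up of C5, C6, C8, C7 and C9. C9 is the ring carbon with four single bonds. It carries a methyl group and a methyl ester, whose carbonyl carbon is C1. The ring's two double bonds lie between C5 and C6 and between C7 and C8, and C5, C6 and C7 each carry one hydrogen.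

In both members, C1-C5 forms and C1-C9 breaks. C5 and C9 are ring neighbours, and the ester ends up one ring atom along. In the drawing, C9-C7 rises to a double bond and C6-C8 rises to a double bond, while C5-C6 drops to a single bond and C8-C7 drops to a single bond.

One group differs: the aryl ring on C8. The 4-bromophenyl member has bromine on the ring carbon opposite the link to C8, and the 3,5-difluorophenyl member has fluorine on the two carbons meta to that link. C8 is in neither C1-C5 nor C1-C9. Its ring neighbours are C6 and C7, which sit next to C5 and C9 respectively, and that places C8 two ring bonds from each of those two carbons.

Each product is again a cyclopentadiene ring with its aryl group on C8. C5 carries a hydrogen and the methyl ester, and C9 carries the methyl group.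

No structure is optimised anew for the other kind of energy: geometries and harmonic frequencies are those of B3LYP-D3(BJ)/def2-SVP; which barrier is the lower is said only for gaps over 1.0 kcal/mol; for either member a barrier is the height above the reactant at its lowest located minimum; the level B3LYP-D3(BJ)/def2-SVP and the gas phase hold for every barrier here; 298.15 K and 1 atm, ideal gas, are the conditions of the free energies.

The 4-bromophenyl member comes to a barrier of 28.3 kcal/mol in electronic energy, the 3,5-difluorophenyl member to one of 28.2 kcal/mol; at 0.1 kcal/mol apart the two are too close to call.

In free energy, the 4-bromophenyl member has a barrier of 27.8 kcal/mol and the 3,5-difluorophenyl member one of 28.9 kcal/mol: the 4-bromophenyl member has the lower one, by 1.1 kcal/mol.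

From electronic energy to free energy the 4-bromophenyl member's barrier moves by -0.5 kcal/mol and the 3,5-difluorophenyl member's by +0.7 kcal/mol; the gap between the two, counted as the 3,5-difluorophenyl member's barrier less the 4-bromophenyl member's, changes from -0.1 kcal/mol to +1.1 kcal/mol, by 1.2 kcal/mol.

Among 155 counted pairs that 129 reactions of the class form, 0.6 kcal/mol is the median size of a barrier's move and 0.5 kcal/mol that of a gap's; eight of ten gaps move by 1.0 kcal/mol or less; among the 65 pairs with a called gap in electronic energy the order is the same in free energy for 55, the other way round for none and too close to call for 10; the count holds this pair too.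

For a further pair of this class, the gap in electronic energy carries over to free energy as it is, within 1.0 kcal/mol in eight cases of ten; against a gap's 0.5 kcal/mol, a barrier's own median move is 0.6 kcal/mol: more, but not twice as much; how true the harmonic treatment is lies outside these numbers.

Worked on this pair: a move of 1.2 kcal/mol, beyond the 1.0 kcal/mol that eight of ten keep; too close to call in electronic energy, the pair's order is called in free energy: the 4-bromophenyl member has the lower barrier.

How often such an estimate holds was counted on some computed cases of the class; for further cases it may hold less often.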